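`CC[NH:3][NH:1][CH2:7][CH2:9]C`

Which bonds have to be made and broken among C7, C9, N3 and H3 in `CC[NH:3][NH:1][CH2:7][CH2:9]C>>CC/[N:3]=[NH+:1]\[CH2-:7].C[CH3:9]`? A carbon-hydrogen bond forms, a carbon-carbon bond breaks, a hydrogen-nitrogen bond breaks and a nitrogen-nitrogen single bond becomes a double bond: this pattern the step shares with the other members of its class, steps that start from one molecule, all from a public data set, all recomputed alike. In the steps of one class the same bonds change and the same ones share an atom; the members have at most 10 non-hydrogen atoms. What are you looking at on the left? The reactant is one open-chain hydrazine, its two nitrogens joined by the single bond N1-N3. N3 carries an ethyl group and H3. N1 carries a hydrogen of its own and the methylene carbon C7, the head of a propyl chain. C7 is bonded to the methylene carbon C9, the middle carbon of that chain, and C9 bears the methyl group at its end. Where does H3 have to end up? Count along the chain from N3 and you pass N1 and C7 to reach C9, and that is the carbon that takes it: N3-H3 breaks and C9-H3 forms. C7-C9 breaks in the same step. What do you have on the right? Two molecules. C9, with its methyl group and the former H3, is now part of ethane. In the other product, N1-N3 has risen to a double bond, N1 bears a hydrogen and a formal positive charge, C7 is a methylene end with a formal negative charge, and N3 has the ethyl group and no hydrogen. At the saddle point, the reacting atoms N1, N3, H3, C9 and C7 form a ring of five atoms. Geometries from B3LYP-D3(BJ)/def2-SVP; on them electronic energies in the gas phase, barriers from the minimum at the reactant end of the path. Between B3LYP/def2-SVP and B3LYP-D3(BJ)/def2-SVP this step's barrier moves by -0.9 kcal/mol: from 72.9 kcal/mol to 72.0 kcal/mol. The class's own record, 57 steps computed alike: a median move of -0.4 kcal/mol, eight of ten from -0.9 kcal/mol to +0.3 kcal/mol: this step lies at the lower edge of that span. In the median the class hardly moves, by -0.4 kcal/mol: what matters is the allowance; the barrier at B3LYP-D3(BJ)/def2-SVP of a next step computed alike is estimated by its barrier at B3LYP/def2-SVP with the class's median added, give or take 0.7 kcal/mol: eight of ten or more of the counted steps lay inside. This step's own two misses: 0.9 kcal/mol with nothing added, 0.5 kcal/mol with the median added (72.5 kcal/mol against 72.0 kcal/mol); the second is within the allowance. This step is one of the 57 steps counted.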